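Question: for the rearrangement of `[NH2:8][CH:3]([C:6](=O)O)C(=O)[CH:9]=[O:5]` to `[H]/N=C/C(=O)C(O)C(=O)O`, which bonds change, and how high is the barrier at each level of theory applied to the optimised structures?

Answer. Two bonds have to be made and two broken. C6-C9 forms and O5-H8 forms; C3-C6 breaks and N8-H8 breaks. In the labelled picture, `O=C([CH:9]=[O:5])[CH:3]([C:6](=O)O)[NH2:8]>>[H]/[N:8]=[CH:3]/C(=O)[CH:9]([OH:5])[C:6](=O)O`, the carboxylic acid carbon C6 leaves the amine-bearing carbon C3 and ends on the aldehyde carbon C9. The hydrogen H8 leaves the amine nitrogen N8 and ends on the aldehyde oxygen O5. The drawn structures show two further changes. C3-N8 rises to a double bond, which gives the imine of the product. C9-O5 drops to a single bond, which turns the aldehyde into a hydroxyl-bearing carbon. The ketone group between C3 and C9 is drawn the same on both sides. At the saddle point the reacting atoms C3, C6, C9, O5, H8 and N8 form a ring of six atoms.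

The saddle point and the minima on both sides of it were optimised at B3LYP-D3(BJ)/def2-SVP, and every other level is a single point on those structures. Before any energy, the convention: barriers are counted from the minimum at the reactant end of the path; unless something else is named they are given in electronic energy, in the gas phase, at B3LYP-D3(BJ)/def2-SVP.

How high is the barrier for moving a carboxyl group and a hydrogen in the same step, and how do product and reactant compare in energy? For the geometry's own level the calculation finds a barrier in electronic energy above the minimum at the reactant end of the path at B3LYP-D3(BJ)/def2-SVP in the gas phase that comes to 48.5 kcal/mol. The step comes with a 4.3 kcal/mol reaction energy in electronic energy between the minima at the two ends of the path at B3LYP-D3(BJ)/def2-SVP in the gas phase.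

What does the dispersion term contribute? Leaving it out yields a barrier in electronic energy above the minimum at the reactant end of the path at B3LYP/def2-SVP//B3LYP-D3(BJ)/def2-SVP in the gas phase that comes to 49.3 kcal/mol, and at B3LYP-D3(BJ)/def2-SVP, in electronic energy, the D3(BJ) dispersion term moves the barrier, counted from the minimum at the reactant end of the path, by 0.8 kcal/mol, which counts as about the same. The accompanying value is a 4.1 kcal/mol reaction energy in electronic energy between the minima at the two ends of the path at B3LYP/def2-SVP//B3LYP-D3(BJ)/def2-SVP in the gas phase.

What does the remaining level give? The single points there yield a barrier in electronic energy above the minimum at the reactant end of the path at ωB97M-V/def2-TZVP//B3LYP-D3(BJ)/def2-SVP in the gas phase that comes to 55.5 kcal/mol, along with a 3.8 kcal/mol reaction energy in electronic energy between the minima at the two ends of the path at ωB97M-V/def2-TZVP//B3LYP-D3(BJ)/def2-SVP in the gas phase. As for the shift against the geometry's own level, in electronic energy in the gas phase, the change from B3LYP-D3(BJ)/def2-SVP to ωB97M-V/def2-TZVP//B3LYP-D3(BJ)/def2-SVP raises the barrier, counted from the minimum at the reactant end of the path, by 7.0 kcal/mol.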